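`C[S@:7]([CH2:5][C:1](Cl)=[CH2:2])=[N:6]C(=O)c1cccc(Cl)c1`

S7 bears a methyl group, a double bond to N6 and the allyl chain, which is attached through C5. N6 carries a benzoyl group with a chlorine at the meta position of its ring. C1, next to C5, bears a chlorine and a double bond to the terminal methylene carbon C2. The step as drawn is `C[S@:7]([CH2:5][C:1](Cl)=[CH2:2])=[N:6]C(=O)c1cccc(Cl)c1>>C[S:7][N:6](C(=O)c1cccc(Cl)c1)[CH2:2][C:1](Cl)=[CH2:5]`. Across the arrow, C2-N6 forms and C5-S7 breaks, while C1-C5 rises to a double bond and C2-C1 drops to a single bond. The step drawn here, read from left to right, is a [2,3] rearrangement of an allyl sulfilimine to an N-allyl sulfenamide.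

The forecaster reasoned that the barrier would depend on how well N6 could reach C2 and how readily C5-S7 could loosen. The benzoyl group should draw the nitrogen lone pair into its carbonyl, and that should temper the attack of N6 and raise the barrier somewhat. The chlorine on C1 was expected to polarize C2 and help the incoming nitrogen. The forecaster judged that the step would trade a weak, polarized sulfur-nitrogen double bond and a carbon-sulfur bond for a sulfur-nitrogen single bond and a strong carbon-nitrogen bond. It reasoned that the carbon-carbon double bond would merely relocate. It concluded that loss of the ylide character and an amide nitrogen bearing the sulfenyl group would make the step downhill.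

Unless something else is named, barriers are counted from the reactant at its lowest located minimum and given in electronic energy, in the gas phase, at ωB97M-V/def2-TZVP//B3LYP-D3(BJ)/def2-SVP. Crossing the saddle point of this step takes a 26.4 kcal/mol barrier above the reactant at its lowest located minimum, in electronic energy at ωB97M-V/def2-TZVP//B3LYP-D3(BJ)/def2-SVP in the gas phase. The blind forecast of 22.0 kcal/mol for the barrier in electronic energy above the reactant at its lowest located minimum at ωB97M-V/def2-TZVP//B3LYP-D3(BJ)/def2-SVP in the gas phase came out 4.4 kcal/mol too low.

The next question is what a change of method does to this figure. Keeping the structures of the saddle point and of the minima on both sides as B3LYP-D3(BJ)/def2-SVP gave them, the barrier in electronic energy above the reactant at its lowest located minimum in the gas phase is 15.3 kcal/mol at B3LYP-D3(BJ)/def2-SVP, 18.9 kcal/mol at B3LYP-D3(BJ)/def2-TZVP, 21.9 kcal/mol at M06-2X/6-311+G(d,p), 21.9 kcal/mol at M06-2X/6-31G(d) and 26.4 kcal/mol at ωB97M-V/def2-TZVP. One change keeps the functional and replaces the basis set: from B3LYP-D3(BJ)/def2-SVP to B3LYP-D3(BJ)/def2-TZVP//B3LYP-D3(BJ)/def2-SVP the barrier, counted from the reactant at its lowest located minimum, rises by 3.6 kcal/mol; both barriers are in electronic energy in the gas phase. A new functional comes next, with two basis sets. With the first of them, from B3LYP-D3(BJ)/def2-SVP to M06-2X/6-311+G(d,p)//B3LYP-D3(BJ)/def2-SVP the barrier, counted from the reactant at its lowest located minimum, rises by 6.6 kcal/mol; both barriers are in electronic energy in the gas phase. With the second, from B3LYP-D3(BJ)/def2-SVP to M06-2X/6-31G(d)//B3LYP-D3(BJ)/def2-SVP the barrier, counted from the reactant at its lowest located minimum, rises by 6.6 kcal/mol; both barriers are in electronic energy in the gas phase.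

The step ends at the product. It has a reaction energy of -19.7 kcal/mol between the minima at the two ends of the path, in electronic energy at ωB97M-V/def2-TZVP//B3LYP-D3(BJ)/def2-SVP in the gas phase. The geometry's own method gives a reaction energy of -25.5 kcal/mol between the minima at the two ends of the path, in electronic energy at B3LYP-D3(BJ)/def2-SVP in the gas phase. The calculation also holds a reaction energy of -14.8 kcal/mol between the reactant and the product, each at its lowest located minimum, in electronic energy at ωB97M-V/def2-TZVP//B3LYP-D3(BJ)/def2-SVP in the gas phase. As for where the step leads, the blind forecast of -20.0 kcal/mol for the reaction energy in electronic energy between the reactant and the product, each at its lowest located minimum at ωB97M-V/def2-TZVP//B3LYP-D3(BJ)/def2-SVP in the gas phase came out 5.2 kcal/mol too low.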